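I look at what is drawn: `[N-:8]=[N+:5]=[O:2].CC(C)[C:6]1=[CH:3]CCC1>>CC(C)[C@:6]12CCC[C@H:3]1[N:8]=[N:5][O:2]2`. C6 carries the isopropyl group and sits in the carbocycle, and so does C3, which carries one hydrogen. The other partner is a chain of three atoms: N8, N5 and O2, with the formal plus on N5 and the formal minus on N8. I commit to the connections. O2-C6 forms at the carbon with the isopropyl group. N8-C3 forms at the carbon with the hydrogen. C6-C3 drops to a single bond, and O2-N5 drops to a single bond. As drawn, from left to right, this step is a 1,3-dipolar cycloaddition of nitrous oxide to an alkene. At the saddle point the reacting atoms form a ring of five atoms.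

How high is that saddle point, and how far does the number differ from level to level? The level is B3LYP-D3(BJ)/def2-SVP in the gas phase, the energies are given in electronic energy and a barrier is counted from the separated molecules, unless something else is named. The saddle point and the minima on both sides were optimised at B3LYP-D3(BJ)/def2-SVP, and every other level is a single point on those geometries. The optimised structures give a barrier of 19.9 kcal/mol at B3LYP-D3(BJ)/def2-SVP in the gas phase, in electronic energy, above the separated molecules. I take the dispersion term away and find a barrier of 26.6 kcal/mol at B3LYP/def2-SVP//B3LYP-D3(BJ)/def2-SVP in the gas phase, in electronic energy, above the separated molecules. Next I change the functional and hold the basis set, which brings a barrier of 24.7 kcal/mol at ωB97X-D/def2-SVP//B3LYP-D3(BJ)/def2-SVP in the gas phase, in electronic energy, above the separated molecules. Then I change the basis set and arrive at a barrier of 28.8 kcal/mol at ωB97X-D/def2-TZVP//B3LYP-D3(BJ)/def2-SVP in the gas phase, in electronic energy, above the separated molecules. One more functional remains, and it brings a barrier of 25.9 kcal/mol at ωB97M-V/def2-TZVP//B3LYP-D3(BJ)/def2-SVP in the gas phase, in electronic energy, above the separated molecules.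

Now the other end of the path. Where does the product stand against the two separate molecules? I start with a reaction energy of -13.0 kcal/mol at B3LYP-D3(BJ)/def2-SVP in the gas phase, in electronic energy, between the separate, relaxed molecules of the two sides. With the dispersion term gone I find a reaction energy of -6.6 kcal/mol at B3LYP/def2-SVP//B3LYP-D3(BJ)/def2-SVP in the gas phase, in electronic energy, between the separate, relaxed molecules of the two sides. The next functional brings a reaction energy of -17.3 kcal/mol at ωB97X-D/def2-SVP//B3LYP-D3(BJ)/def2-SVP in the gas phase, in electronic energy, between the separate, relaxed molecules of the two sides. Its partner in the other basis set brings a reaction energy of -12.8 kcal/mol at ωB97X-D/def2-TZVP//B3LYP-D3(BJ)/def2-SVP in the gas phase, in electronic energy, between the separate, relaxed molecules of the two sides. The last level brings a reaction energy of -17.7 kcal/mol at ωB97M-V/def2-TZVP//B3LYP-D3(BJ)/def2-SVP in the gas phase, in electronic energy, between the separate, relaxed molecules of the two sides.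

Now I set the barriers against the geometry's own level, in the same order. I begin with the dispersion term: at B3LYP-D3(BJ)/def2-SVP, in electronic energy, the D3(BJ) dispersion term lowers the barrier, counted from the separated molecules, by 6.7 kcal/mol. On to the next level: from B3LYP-D3(BJ)/def2-SVP to ωB97X-D/def2-SVP//B3LYP-D3(BJ)/def2-SVP the barrier, counted from the separated molecules, rises by 4.8 kcal/mol; both barriers are in electronic energy in the gas phase. Then the other basis set: from B3LYP-D3(BJ)/def2-SVP to ωB97X-D/def2-TZVP//B3LYP-D3(BJ)/def2-SVP the barrier, counted from the separated molecules, rises by 8.9 kcal/mol; both barriers are in electronic energy in the gas phase. I finish with the remaining level: from B3LYP-D3(BJ)/def2-SVP to ωB97M-V/def2-TZVP//B3LYP-D3(BJ)/def2-SVP the barrier, counted from the separated molecules, rises by 6.0 kcal/mol; both barriers are in electronic energy in the gas phase.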